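Study notes, one step, forecast against calculation. What the forecaster could see: the structures, the bonds that change, the level, the medium and the question asked. What it could not see: any number from the calculation.

Here is the step as drawn, so I can read it off again later: `COB(OC)[C@@H]1C[C@@H:4]2[C:2](=O)[O:6][C@H:3]1[CH:7]=[CH:9]2>>O=[C:2]=[O:6].COB(OC)[C@@H]1C[CH:4]=[CH:9][CH:7]=[CH:3]1`.

As drawn, from left to right, this step is a retro-Diels-Alder loss of carbon dioxide from the bicyclic adduct of a 2-pyrone and an alkene.

Reading the reactant: it is a bicycle, a six-membered carbocycle spanned by a lactone bridge. The bridge runs from C4 through the carbonyl carbon C2 and the ring oxygen O6 to C3. C7 and C9 carry the ring's double bond. A boron atom with two methoxy groups sits on the ring carbon next to C3, and a methylene links that carbon to C4. Nothing changes at boron as drawn.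

Two bonds must break, C4-C2 and C3-O6. In the drawn product C4-C9 rises to a double bond and C7-C3 rises to a double bond, while C9-C7 drops to a single bond. O6-C2 rises to a double bond in the departing molecule. C2, O6 and the carbonyl oxygen make up the carbon dioxide that leaves. What stays behind is a six-membered ring with two conjugated double bonds.

Now the forecaster's line of thought. The forecaster reasoned that the barrier would be the price of cleaving two sigma bonds with only partial pi compensation at the transition state. It reasoned that radical character at C3 and C4 would spread into the forming diene, and it thought this should keep the barrier down. It expected the straightening of C2 toward linear carbon dioxide to help as well. The forecaster concluded that a moderate release of energy would put the transition state near the middle of the path. For the geometry it assumed that C4-C2 would stretch further than C3-O6. It reasoned that the carbon-carbon bond would be longer and less polar, and that it would draw more help from the allylic delocalization. The polar, shorter C3-O6 was thought to stay tighter. It guessed one figure for the barrier and one figure for each breaking bond.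

On to the calculation, energies to begin with. Energies are given in electronic energy at ωB97M-V/def2-TZVP//B3LYP-D3(BJ)/def2-SVP in the gas phase, unless something else is named, and a barrier is counted from the reactant at its lowest located minimum.

For the step as a whole the calculation has a -0.9 kcal/mol reaction energy in electronic energy between the separate, relaxed molecules of the two sides at ωB97M-V/def2-TZVP//B3LYP-D3(BJ)/def2-SVP in the gas phase.

The climb to the saddle point is the next question. The calculation gives the step a barrier in electronic energy above the reactant at its lowest located minimum at ωB97M-V/def2-TZVP//B3LYP-D3(BJ)/def2-SVP in the gas phase that comes to 38.0 kcal/mol. The blind forecast of 34.0 kcal/mol for the barrier in electronic energy above the reactant at its lowest located minimum at ωB97M-V/def2-TZVP//B3LYP-D3(BJ)/def2-SVP in the gas phase was 4.0 kcal/mol too low.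

Now the geometry, carbon-carbon bond to start with. The path opens with C4-C2 measuring 1.53 Å at the reactant end of the path and passes through C4-C2 measuring 1.75 Å at the transition state. The forecast of 2.25 Å for C4-C2 was 0.50 Å too long.

The carbon-oxygen bond comes next. The optimised structures show C3-O6 measuring 1.45 Å at the reactant end of the path, then C3-O6 measuring 2.24 Å at the transition state. The forecast of 2.05 Å for C3-O6 was 0.19 Å too short.

Next I want bond orders and charges, to see how far each bond has moved. The charges are IAO charges and the bond orders are of Wiberg's kind, in the IAO basis, at B3LYP-D3(BJ)/def2-SVP.

Around the ring the saddle point carries a bond order of 1.24 for C4-C9 at the transition state, a bond order of 1.42 for C7-C3 and a bond order of 1.46 for C9-C7. The departing unit shows a bond order of 1.46 for O6-C2.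

Charges at the ends of the carbon-oxygen bond, oxygen end: the path opens with O6 with a charge of -0.35 e at the reactant end of the path and passes through O6 with a charge of -0.46 e at the transition state. At the carbon end the pair is C3 with a charge of 0.09 e at the reactant end of the path, then C3 with a charge of 0.07 e at the transition state.

Then the two breaking bonds side by side. The bond order of C4-C2 at the transition state, 0.64, is larger than that of C3-O6, 0.24. C4-C2 stands at 32% of its change in bond order at the transition state, and C3-O6 stands at 73% of its change in bond order. Along the path C3-O6 changes before C4-C2, and the path runs in one stage. The pair of bonds has a synchronicity of 0.61 at the transition state. The two breaking bonds have made 53% of their change in bond order on average at the transition state. The blind forecast that the transition state would be central holds: the transition state is central.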